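What happens to the bonds in `N#C[S@:8]([S:6][CH3:9])=[O:7]>>[CH2:9]=[S:6].N#C[S:8][OH:7]`, and how far is its reaction energy corrected?

The bonds to account for are H9-O7, which forms, and H9-C9 and S6-S8, which break. As drawn, from left to right, this step is a syn elimination of a thiosulfinate over five centres, giving a thiocarbonyl compound and a sulfenic acid. The left side is a single molecule, `[CH3:9][S:6][S@:8](=[O:7])C#N`, a thiosulfinate whose S8 bears O7 by a double bond and S6 by a single bond. S8 is a stereocentre as drawn, and a cyano group stands on it. S6 carries a methyl group; its carbon is C9, and H9 is one of its three hydrogens. The right side is two separate molecules. In `[CH2:9]=[S:6]`, the thiocarbonyl compound, C9-S6 rises to a double bond. In `N#C[S:8][OH:7]`, the sulfenic acid, S8-O7 drops to a single bond, and O7 is a hydroxyl oxygen. H9, C9, S6, S8 and O7 are the five atoms of the ring that the reacting atoms form at the transition state.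

The two reaction energies told here are taken between the separate, relaxed molecules of the two sides, as the product side's energy less the reactant side's; the level is B3LYP-D3(BJ)/def2-SVP in the gas phase, for geometries and harmonic frequencies too; throughout this class one molecule becomes two. A correction of -2.4 kcal/mol leads from this step's reaction energy of 10.8 kcal/mol in electronic energy to 8.4 kcal/mol with zero-point energy. Every vibration keeps some energy even at absolute zero, its zero-point energy; one molecule ends as two, so some vibrations have turned into free motion, and the product side holds less zero-point energy. Class aside, over 8,144 computed steps in which one molecule becomes two, none larger than 24 non-hydrogen atoms, the correction has a median of -3.8 kcal/mol, and four in five lie between -5.0 kcal/mol and -2.4 kcal/mol; without a class to go by, the estimate is the electronic reaction energy less 3.8 kcal/mol, give or take 1.4 kcal/mol. Counting this class alone, 83 steps give a median correction of -2.5 kcal/mol, four in five between -2.8 kcal/mol and -2.0 kcal/mol; the step told here stands inside that range. To estimate the reaction energy with zero-point energy of a further step of this class, take 2.5 kcal/mol off its electronic reaction energy and allow 0.5 kcal/mol, as far as that range reaches from the median; the two margins come from how far the corrections scatter; the error of the level itself is in neither. Worked on this step, the rule by the count of molecules gives 7.0 kcal/mol; computed: 8.4 kcal/mol; 1.4 kcal/mol apart, inside the count's margin of 1.4 kcal/mol. With the class known, 10.8 kcal/mol less 2.5 kcal/mol comes to 8.3 kcal/mol, which leaves 0.1 kcal/mol to the computed 8.4 kcal/mol, inside the class's margin of 0.5 kcal/mol; of the two the class's rule lands nearer.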